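`FC(F)(F)/[N:1]=[CH:4]/[O:2][c:7]1ccccc1`

Bonds to keep straight: C7-N1 has to be made and C7-O2 has to be broken, in `FC(F)(F)/[N:1]=[CH:4]/[O:2][c:7]1ccccc1>>FC(F)(F)[N:1]([CH:4]=[O:2])[c:7]1ccccc1`. As drawn, from left to right, this step is a Chapman rearrangement. Left side first: this is an imidate. N1 carries a trifluoromethyl group, three fluorines on one carbon, and is double-bonded to C4. C4 has one hydrogen and a single bond to O2. O2 links C4 to C7, a carbon of a phenyl ring with no other substituent. Right side: this is a formamide. C4 is now a formyl carbon, with its hydrogen and O2 as the carbonyl oxygen. N1 has three partners, namely C4, the trifluoromethyl carbon and C7, and no hydrogen. Now the bond changes, atom by atom. C7 is the atom that passes, from O2 to N1. N1 and O2 are both neighbours of C4, so C7 ends up on the other neighbour of the same carbon. C7-N1 is the new bond and C7-O2 is lost. In the same step, O2-C4 rises to a double bond and C4-N1 drops to a single bond. Electronic energies in the gas phase are used throughout; both levels are run on one set of geometries, from B3LYP-D3(BJ)/def2-SVP; by reaction energy is meant the difference between the reactant and the product, each at its lowest located minimum. For this step the calculation gives a reaction energy of -13.4 kcal/mol at B3LYP-D3(BJ)/def2-SVP and of -10.9 kcal/mol at B3LYP-D3(BJ)/def2-TZVP: a shift of +2.5 kcal/mol. Over 151 counted steps of this class, the shift has a median of +1.0 kcal/mol, eight of ten from +0.2 kcal/mol to +1.6 kcal/mol; this step, one of those counted, lies over that span. Given a further step of the class, add 1.0 kcal/mol to the value at B3LYP-D3(BJ)/def2-SVP, and the result estimates its reaction energy at B3LYP-D3(BJ)/def2-TZVP, allowing 0.8 kcal/mol, as far as that span reaches from the median; it is the shift's spread that the margin measures: how near either level comes to the true value is another matter. Worked on this step, -13.4 kcal/mol plus 1.0 kcal/mol makes -12.4 kcal/mol; the value computed at B3LYP-D3(BJ)/def2-TZVP is -10.9 kcal/mol, a gap of 1.5 kcal/mol, outside the margin.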